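`[H]/[N:3]=[CH:5]/[C:1](C)(C)[CH2:4][NH:7]N`

N3-H7 has to be made, and H7-N7 and C1-C4 have to be broken, in `[H]/[N:3]=[CH:5]/[C:1](C)(C)[CH2:4][NH:7]N>>C[C:1](C)=[CH:5][NH2:3].N[N:7]=[CH2:4]`. This step is classed by the bonds that change in it: a hydrogen-nitrogen bond forms, a carbon-carbon bond breaks, a hydrogen-nitrogen bond breaks, a carbon-carbon single bond becomes a double bond, a carbon-nitrogen single bond becomes a double bond and a carbon-nitrogen double bond becomes a single bond; the other members are steps that start from one molecule, taken from a public data set and computed anew, that share this pattern. The sorting looks at the changing bonds and at which of them share an atom, at nothing beyond in the molecule; the members hold up to 10 non-hydrogen atoms. The reactant is one open-chain molecule that carries an imine at one end and a hydrazine at the other. C1 is a quaternary carbon: it holds two methyl groups, the imine carbon C5 and the methylene carbon C4. C5 bears one hydrogen and is double-bonded to N3, which bears a hydrogen of its own. C4 is joined to N7, and N7 carries H7 and an amino group. In this step H7 passes from N7 to N3 while the chain comes apart at C1-C4, and one molecule becomes two. At the saddle point the reacting atoms H7, N3, C5, C1, C4 and N7 form a ring of six atoms. C1-C5 rises to a double bond, N3-C5 drops to a single bond, and N3 now bears two hydrogens. That half of the chain leaves as the enamine `CC(C)=CN`. C4-N7 rises to a double bond, and the other fragment leaves as `C=NN`, a hydrazone with a methylene end. Electronic energies in the gas phase, barriers from the minimum at the reactant end of the path; both levels on geometries from B3LYP-D3(BJ)/def2-SVP. This step's barrier reads 34.9 kcal/mol at B3LYP-D3(BJ)/def2-SVP and 42.7 kcal/mol at ωB97M-V/def2-TZVP, a move by +7.8 kcal/mol. That move has a median of +7.7 kcal/mol in its class (46 steps computed alike) and runs from +5.1 kcal/mol to +9.6 kcal/mol in eight of ten: this step lies inside that span. The barrier at ωB97M-V/def2-TZVP of a next step computed alike is estimated by its barrier at B3LYP-D3(BJ)/def2-SVP with the class's median added, give or take 2.6 kcal/mol: eight of ten or more of the counted steps lay inside. With nothing added this step's barriers at B3LYP-D3(BJ)/def2-SVP and at ωB97M-V/def2-TZVP lie 7.8 kcal/mol apart; adding the median gives 42.6 kcal/mol and leaves 0.1 kcal/mol: within the allowance. The 46 steps counted include this step.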